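Which bonds have to be made and broken, and between which labelled atoms, when you read `C[C:8]#[N+:3][N-:2][C:7](c1ccncc1)=[CH2:9]>>C[C:8]1=[N:3][N:2]=[C:7](c2ccncc2)[CH2:9]1` from left to right? As drawn, from left to right, this step is a 1,5-electrocyclisation of an N-vinyl nitrile imine.

Start with the new bond: C8-C9 forms, and it joins two atoms that have no bond between them on the reactant side. What is gone? Look for a pair of atoms joined on the left and apart on the right, and you find none: no bond breaks as drawn. What you do find is three bonds drawn with a new order. C8-N3, a triple bond on the left, is a double bond on the right. N2-C7 rises to a double bond. C7-C9 drops to a single bond.

What are the two molecules? On the left you have `[CH2:9]=[C:7]([N-:2][N+:3]#[C:8]C)c1ccncc1`, an open chain of five atoms with C8 and C9 at its two ends, carrying a formal plus charge on N3 and a formal minus charge on N2. On the right you have `C[C:8]1=[N:3][N:2]=[C:7](c2ccncc2)[CH2:9]1`, a five-membered ring with two neighbouring nitrogens and no formal charges. And what sits at the reacting atoms? C8 carries a methyl group. C9 is a methylene end. C7 carries a pyridine ring, attached through the carbon opposite the ring nitrogen.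

For both reaction energies the reactant side's energy is taken off the product side's: a difference between the reactant and the product, each at its lowest located minimum; a single level serves throughout, B3LYP-D3(BJ)/def2-SVP in the gas phase, for geometries and harmonic frequencies too; in this class one molecule becomes another. A correction of +1.6 kcal/mol leads from this step's reaction energy of -40.4 kcal/mol in electronic energy to -38.8 kcal/mol with zero-point energy. The correction is a change in zero-point energy, the energy that every vibration keeps even at absolute zero: no molecule is gained or lost here, so the correction reflects stiffer or softer vibrations, not more or fewer of them. Over all 14,077 computed steps in which one molecule becomes another, whatever their class, none larger than 26 non-hydrogen atoms, the median correction is 0.0 kcal/mol, four in five from -0.9 kcal/mol to +1.8 kcal/mol; for a step whose class is not counted, that gives: the electronic reaction energy as it stands, margin 1.8 kcal/mol. In this class by itself 133 steps are counted: a median correction of +1.5 kcal/mol, with four in five from +1.2 kcal/mol to +1.7 kcal/mol; this step's own correction lies inside that range. On a further step of the class the estimate of the reaction energy with zero-point energy is its electronic reaction energy plus 1.5 kcal/mol, give or take 0.3 kcal/mol, as far as that range reaches from the median; what the margin covers is the correction's spread, not the error of a reaction energy. On this step the coarser rule adds nothing: -40.4 kcal/mol against -38.8 kcal/mol computed, 1.6 kcal/mol apart, inside the coarser rule's margin of 1.8 kcal/mol. By the class's median, -40.4 kcal/mol plus 1.5 kcal/mol, the estimate for this step is -38.9 kcal/mol: a gap of 0.1 kcal/mol to the computed -38.8 kcal/mol, inside the class's margin of 0.3 kcal/mol; on this step the class's rule is the closer of the two. B3LYP-D3(BJ)/def2-SVP puts this step's electronic reaction energy too high: on the same geometries ωB97M-V/def2-TZVP gives -50.8 kcal/mol.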